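A: In `C/[N+:8]([CH2-:7])=[CH:6]/C.CC[C:5]#[C:3]C>>CC[C:5]1=[C:3](C)[CH2:7][N:8](C)[C@@H:6]1C`, which bonds must be made between C6, C5, C7 and C3, and which must be broken?

B: The step drawn here, read from left to right, is a 1,3-dipolar cycloaddition of an azomethine ylide to an alkyne. Two bonds have to form, C6-C5 and C7-C3, and none breaks outright. The azomethine ylide `[CH2-:7]/[N+:8](C)=[CH:6]\C` brings three atoms in a row: C7, a methylene carbon with the formal negative charge; N8, which carries the formal positive charge and a methyl group; and C6, which carries one hydrogen and a methyl group. N8 is double-bonded to C6. The alkyne `C[C:3]#[C:5]CC` brings two atoms: C3 carries a methyl group, C5 carries an ethyl group, and the two share a triple bond. The pairing is C6 with the ethyl-bearing C5 and C7 with the methyl-bearing C3. C6-N8 drops to a single bond, and C5-C3 drops to a double bond. The product `CC[C:5]1=[C:3](C)[CH2:7][N:8](C)[C@@H:6]1C` is a five-membered ring of N8, C7, C3, C5 and C6, with no formal charges. C6 is a stereocentre in the product, drawn as one configuration.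

All barriers rest on electronic energies from B3LYP-D3(BJ)/def2-SVP; a barrier is counted from the separated molecules; no structure was relaxed in a solvent model: each such model acts on the gas-phase geometries as they are. This step's barrier is 2.1 kcal/mol in the gas phase and 3.6 kcal/mol in a conductor-like polarizable continuum model of toluene, and the shift is +1.5 kcal/mol. In the class as counted, 208 steps, eight of ten shifts lie from +1.0 kcal/mol to +1.8 kcal/mol, around a median of +1.5 kcal/mol; this step, itself counted, lies within that span. As for a further step of this class, add 1.5 kcal/mol to its barrier in the gas phase to estimate the one in the conductor-like model of toluene; the margin that goes with the estimate is 0.5 kcal/mol, the farthest that the span runs from its median; the margin speaks of the shift alone and leaves open whether the continuum model is right. Put to this step, the rule gives 2.1 kcal/mol plus 1.5 kcal/mol, or 3.6 kcal/mol: to the tenth the barrier computed in the conductor-like model of toluene; without the 1.5 kcal/mol of the rule the gap is 1.5 kcal/mol.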